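From `COc1cccc([C:5]#[N+:3][O-:2])c1.FC(F)(F)[C:8]#[CH:7]>>COc1cccc(-[c:5]2[n:3][o:2][c:8](C(F)(F)F)[cH:7]2)c1` two bonds have to be made, C5-C7 and O2-C8. C5, N3 and O2 stay joined in that order and C7 stays joined to C8, so the product holds a five-membered ring of C5, N3, O2, C8 and C7. C5 carries the benzene ring with its methoxy group, C8 carries the trifluoromethyl group and C7 keeps its hydrogen. The step drawn here, read from left to right, is a 1,3-dipolar cycloaddition of a nitrile oxide to an alkyne.

The calculation locates a saddle point between the two sides, and there the reacting atoms C5, N3, O2, C8 and C7 form a ring. That saddle point and the minima on both sides were optimised at B3LYP-D3(BJ)/def2-SVP, and every other level named below is a single point on those structures. Two questions are open. How high is the barrier at the level of the geometry, and how much of that figure changes when the level is changed?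

Here the level is B3LYP-D3(BJ)/def2-SVP in the gas phase, energies are told in electronic energy and a barrier is measured from the separated molecules, save where something else is named. On this footing the calculation arrives at a barrier that comes to 8.9 kcal/mol in electronic energy above the separated molecules at B3LYP-D3(BJ)/def2-SVP in the gas phase. For the step from one side to the other it has a -83.7 kcal/mol reaction energy in electronic energy between the separate, relaxed molecules of the two sides at B3LYP-D3(BJ)/def2-SVP in the gas phase.

What does the dispersion term contribute to the barrier? At B3LYP-D3(BJ)/def2-SVP, in electronic energy, the D3(BJ) dispersion term lowers the barrier, counted from the separated molecules, by 5.4 kcal/mol. Taking the term away leaves B3LYP/def2-SVP. The step then shows a barrier that comes to 14.3 kcal/mol in electronic energy above the separated molecules at B3LYP/def2-SVP//B3LYP-D3(BJ)/def2-SVP in the gas phase. Its energy balance stands as a -78.1 kcal/mol reaction energy in electronic energy between the separate, relaxed molecules of the two sides at B3LYP/def2-SVP//B3LYP-D3(BJ)/def2-SVP in the gas phase.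

What happens on a change to a different functional and a different basis set? The next level to ask is M06-2X/6-311+G(d,p). Here the saddle point carries a barrier that comes to 13.8 kcal/mol in electronic energy above the separated molecules at M06-2X/6-311+G(d,p)//B3LYP-D3(BJ)/def2-SVP in the gas phase. The two sides are separated by a -83.5 kcal/mol reaction energy in electronic energy between the separate, relaxed molecules of the two sides at M06-2X/6-311+G(d,p)//B3LYP-D3(BJ)/def2-SVP in the gas phase. In electronic energy in the gas phase, the change from B3LYP-D3(BJ)/def2-SVP to M06-2X/6-311+G(d,p)//B3LYP-D3(BJ)/def2-SVP raises the barrier, counted from the separated molecules, by 4.9 kcal/mol.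

And with another basis set under the same name? That question goes to M06-2X/def2-TZVP. The calculation now reaches a barrier that comes to 15.5 kcal/mol in electronic energy above the separated molecules at M06-2X/def2-TZVP//B3LYP-D3(BJ)/def2-SVP in the gas phase. The two sides stand apart by a -82.3 kcal/mol reaction energy in electronic energy between the separate, relaxed molecules of the two sides at M06-2X/def2-TZVP//B3LYP-D3(BJ)/def2-SVP in the gas phase. In electronic energy in the gas phase, the change from B3LYP-D3(BJ)/def2-SVP to M06-2X/def2-TZVP//B3LYP-D3(BJ)/def2-SVP raises the barrier, counted from the separated molecules, by 6.6 kcal/mol.

One level remains, PBE0-D3(BJ)/def2-TZVP. What does it give for this saddle point? It yields a barrier that comes to 10.9 kcal/mol in electronic energy above the separated molecules at PBE0-D3(BJ)/def2-TZVP//B3LYP-D3(BJ)/def2-SVP in the gas phase. For the whole step it has a -87.1 kcal/mol reaction energy in electronic energy between the separate, relaxed molecules of the two sides at PBE0-D3(BJ)/def2-TZVP//B3LYP-D3(BJ)/def2-SVP in the gas phase. In electronic energy in the gas phase, the change from B3LYP-D3(BJ)/def2-SVP to PBE0-D3(BJ)/def2-TZVP//B3LYP-D3(BJ)/def2-SVP raises the barrier, counted from the separated molecules, by 2.0 kcal/mol.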